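The forecaster's first thought on seeing `CO/[CH:1]=[CH:2]/[CH:6]=[O:3].Clc1ccc([CH:4]=[CH2:7])cc1>>CO[C@@H:1]1[CH:2]=[CH:6][O:3][C@@H:4](c2ccc(Cl)cc2)[CH2:7]1` went to the methoxy group and the carbonyl oxygen at the two ends of one conjugated chain. As drawn, from left to right, this step is a hetero-Diels-Alder reaction of a heterodiene with an alkene. Partner A is `CO/[CH:1]=[CH:2]/[CH:6]=[O:3]`, which bears C1, C2, O3 and C6, and partner B is `[CH2:7]=[CH:4]c1ccc(Cl)cc1`, which bears C4 and C7. Read from the drawing, partner A carries the methoxy group on C1 and the carbonyl group at its other end, with C6 bonded to O3. Partner B carries a vinyl group on a chlorinated benzene ring, with C4 attached to that ring and C7 as the terminal methylene carbon. Two bonds must form, C1-C7 and O3-C4, and the product keeps a drawn double bond between C2 and C6.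

The forecaster thought of the methoxy group as feeding density into C1 and of the carbonyl oxygen as pulling it away. It reasoned that C7 would be the more nucleophilic end of partner B and should approach C1. The forecaster reasoned that the benzylic C4 could carry positive character with help from the aryl ring, and it concluded that C4 would bond to O3. The forecaster expected one saddle point with C1-C7 clearly ahead of O3-C4, so the C1-C7 distance should be the shorter of the two. The forecaster judged both partners to be only moderately activated, and it reasoned from this to a figure for the barrier. The forecaster expected both forming bonds to be still long at the saddle point, and it concluded that the saddle point would sit midway along the path, a central transition state.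

The calculation can now be taken one question at a time, beginning with the distances. The yardstick for the new carbon-carbon bond comes from the finished ring, with C1-C7 measuring 1.53 Å at the product end of the path. The optimised saddle point has C1-C7 measuring 1.91 Å at the transition state. The forecast of 2.05 Å for C1-C7 is 0.14 Å longer than the calculated value and counts as a hit. For the new carbon-oxygen bond, the finished ring has O3-C4 measuring 1.43 Å at the product end of the path. The saddle point, in turn, has O3-C4 measuring 2.19 Å at the transition state. The forecast of 2.45 Å for O3-C4 is 0.26 Å longer than the calculated value.

The next question concerns bonding rather than distance. The charges are IAO charges and the bond orders are of Wiberg's kind, in the IAO basis, at B3LYP-D3(BJ)/def2-SVP. In the optimised structure the forming bonds show a C1-C7 bond order of 0.56 at the transition state and an O3-C4 bond order of 0.26. The chain of partner A shows a C2-C6 bond order of 1.42, a C1-C2 bond order of 1.24 and a C6-O3 bond order of 1.50. Partner B shows a C7-C4 bond order of 1.36. Expressed as progress, C1-C7 stands at 57% of its change in bond order, and O3-C4 stands at 28% of its change in bond order. The two forming bonds have made 42% of their change in bond order on average. On the place of the saddle point along the path, the blind forecast that the transition state would be central holds: the saddle point is central.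

Energies are the remaining question, orbital energies among them. The level is ωB97M-V/def2-TZVP//B3LYP-D3(BJ)/def2-SVP in the gas phase, the energies are given in electronic energy and a barrier is counted from the separated molecules, unless something else is named. The path computed for this step runs through the exo saddle point, though the endo one is lower in energy. The frontier orbitals of the separate partners come in here. The gap from the HOMO of partner A to the LUMO of partner B at B3LYP-D3(BJ)/def2-SVP, 5.4 eV, is larger than the gap from the HOMO of partner B to the LUMO of partner A at B3LYP-D3(BJ)/def2-SVP, 4.9 eV. Between the partners, partner A has taken up 0.18 e of charge at the transition state, and partner B has given up 0.18 e of charge at the transition state.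

Bending the two molecules into their saddle-point shapes has a price. The electronic distortion energy of partner B at B3LYP-D3(BJ)/def2-SVP in the gas phase, 11.9 kcal/mol, is smaller than that of partner A, 21.9 kcal/mol. Against that price stands an electronic interaction energy of -14.0 kcal/mol between the two distorted partners at the transition state at B3LYP-D3(BJ)/def2-SVP in the gas phase. The step as a whole ends with a reaction energy of -24.4 kcal/mol in electronic energy between the separate, relaxed molecules of the two sides at ωB97M-V/def2-TZVP//B3LYP-D3(BJ)/def2-SVP in the gas phase. The climb itself comes in two figures. One is a barrier of 19.7 kcal/mol in electronic energy above the separated molecules at B3LYP-D3(BJ)/def2-SVP in the gas phase. The other is a barrier of 26.2 kcal/mol in electronic energy above the separated molecules at ωB97M-V/def2-TZVP//B3LYP-D3(BJ)/def2-SVP in the gas phase. The blind forecast of 22.0 kcal/mol for the barrier in electronic energy above the separated molecules at ωB97M-V/def2-TZVP//B3LYP-D3(BJ)/def2-SVP in the gas phase lies 4.2 kcal/mol under the calculated value.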